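The question is which bonds change in the step `COC[C:5]#[N+:8][S-:6].CC/[CH:7]=[N:4]/C>>CC[C@H:7]1[C:5](COC)=[N:8][S:6][N:4]1C`, how far each has come at the transition state, and how high the barrier is.

C5 carries a methoxymethyl group and is bonded to N8, which bears the terminal S6, while C7 carries an ethyl group and a hydrogen and N4 carries a methyl group. Partner A is `COC[C:5]#[N+:8][S-:6]`, which bears C5, S6 and N8, and partner B is `CC/[CH:7]=[N:4]/C`, which bears N4 and C7. The step drawn here, read from left to right, is a 1,3-dipolar cycloaddition of a nitrile sulfide to an imine. This way round is one of two ways in which these two partners could add; calculation alone does not settle which way such partners take in an experiment.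

Two bonds form, C5-C7 and S6-N4. The new ring takes in C5, N8 and S6 from partner A and N4 and C7 from partner B. The product contains a ring of five atoms. The triple bond C5-N8 becomes a double bond, and the double bond C7-N4 drops to a single bond.

How close are the reacting atoms at the saddle point? The optimised structure has lengths of 2.10 Å for C5-C7 and 2.57 Å for S6-N4 at the transition state. At the other end of the path stand a C5-C7 distance of 1.54 Å at the product end of the path and an S6-N4 distance of 1.75 Å.

How far have the bonds changed at the saddle point? By bond order is meant the Wiberg bond order in the IAO basis, by charge the IAO charge, at B3LYP-D3(BJ)/def2-SVP. For the new bonds, the bond order of S6-N4 at the transition state, 0.29, is smaller than that of C5-C7, 0.37. C5-C7 has covered 39% of the way to its product bond order at the transition state, and S6-N4 has covered 30% of the way to its product bond order. The two multiple bonds of the partners show a C5-N8 bond order of 2.08 and a C7-N4 bond order of 1.57. On average the two forming bonds stand at 34% of their change in bond order, and this is an early transition state. As for the course of the path, the path runs in one stage.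

Which partner gives up charge on the way to this point? Partner A has given up 0.06 e of charge at the transition state, and partner B has taken up 0.06 e of charge at the transition state. On the sulfur, S6 carries a charge of -0.09 e on S6 at the reactant end of the path and a charge of 0.11 e on S6 at the transition state. Do the frontier orbitals single out one direction of electron flow? The gap from the HOMO of partner A to the LUMO of partner B at B3LYP-D3(BJ)/def2-SVP, 5.9 eV, and the gap from the HOMO of partner B to the LUMO of partner A at B3LYP-D3(BJ)/def2-SVP, 5.9 eV, are about the same.

How high is the barrier, and where does the step end? Energies are given in electronic energy at ωB97M-V/def2-TZVP//B3LYP-D3(BJ)/def2-SVP in the gas phase and a barrier is counted from the complex of the two partners, unless something else is named. In the calculation the step faces an 18.9 kcal/mol barrier in electronic energy above the complex of the two partners at ωB97M-V/def2-TZVP//B3LYP-D3(BJ)/def2-SVP in the gas phase. For the whole step the calculation gives a reaction energy that comes to -35.3 kcal/mol in electronic energy between the minima at the two ends of the path at ωB97M-V/def2-TZVP//B3LYP-D3(BJ)/def2-SVP in the gas phase.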